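`N[C:1](=[O:2])[C:6]#[CH:10].C[CH2:5][CH:13]=O>>C[CH2:5][CH:10]=[C:6]=[C:1](N)[O:2][CH:13]=O` is the first reaction, and `O[C:3](O)=[O:14].C=CC(O)[CH3:7]>>C=CC(O)[CH2:7][C:3](O)(O)[OH:14]` is the second reaction. How close do the barriers of propiolamide with propanal and of carbonic acid with an allylic alcohol lie in electronic energy, and which of the two stands higher in free energy?

I read schemes like these the way I read any on a whiteboard: what comes in, what each molecule carries, what is new at the end.

Start with the first reaction. Propiolamide, `N[C:1](=[O:2])[C:6]#[CH:10]`, is a terminal alkyne joined to an amide carbon. C1 carries the carbonyl oxygen O2 and the amino group, and it is bonded to C6, the inner alkyne carbon. C10 is the outer alkyne carbon and keeps its hydrogen. Propanal, `C[CH2:5][CH:13]=O`, is an aldehyde: C13 is the carbonyl carbon with its hydrogen, and C5 is the methylene next to it, which carries a methyl group. Two bonds form: C5-C10 and C13-O2. One bond breaks: C5-C13. The ethyl group leaves C13 and ends up on C10, and what remains of the aldehyde, C13 with its hydrogen and its oxygen, ends up on O2. The amide carbonyl changes too: C1-O2 drops to a single bond, C1-C6 rises to a double bond, and C6-C10, a triple bond at the start, is a double bond in the product. At the saddle point the reacting atoms form a ring of six atoms: C5, C10, C6, C1, O2 and C13, in that order round the ring. The product, `C[CH2:5][CH:10]=[C:6]=[C:1](N)[O:2][CH:13]=O`, is an allene: C10, C6 and C1 form a chain joined by double bonds. C10 carries the ethyl group and its hydrogen, C1 carries the amino group and O2, and O2 carries the formyl group. New at the end are the allene and a formate ester group; the alkyne, the aldehyde and the amide carbonyl are gone.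

Now the second reaction. Carbonic acid, `O[C:3](O)=[O:14]`, has one carbon, C3, with a double bond to O14 and two hydroxyl groups. The allylic alcohol, `C=CC(O)[CH3:7]`, carries a vinyl group and a hydroxyl group on one carbon, and that carbon also carries the methyl group of C7; H7 is one of the methyl hydrogens. Two bonds form here as well: C3-C7 and O14-H7. One bond breaks: C7-H7. C3-O14 drops to a single bond. The methyl carbon-hydrogen bond adds across the carbonyl of the acid: C7 goes to C3 and H7 goes to O14. The reacting atoms C3, C7, H7 and O14 form a ring of four atoms at the saddle point. In the product, `C=CC(O)[CH2:7][C:3](O)(O)[OH:14]`, C3 carries three hydroxyl groups and a bond to C7, which is now a methylene. The vinyl group and the alcohol carbon stay as drawn. New at the end are a third hydroxyl group and a carbon-carbon link to the old acid carbon; the carbonyl of the acid is gone.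

Side by side, the two drawings share some moves. Each makes a new carbon-carbon bond, each makes a new bond to a carbonyl oxygen, and each takes a carbon-oxygen double bond down to a single bond. They part in what is cut: a carbon-carbon bond in the first reaction, a carbon-hydrogen bond in the second. The ring of reacting atoms has six members in the first reaction and four in the second. The first reaction also turns an alkyne into an allene, and the second keeps its vinyl group as drawn.

Looking at the atoms in the changing bonds, in the second reaction a hydrogen is among the atoms whose bonds form or break, in the first reaction none is; both start from two molecules and end as one; the two are paired because their electronic barriers lie within 5.0 kcal/mol, their heavy atoms within three, they share no molecule and are not of one class.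

The hydrogens in the drawings sit on the amino group, the alkyne end, the aldehyde carbon and the ethyl group of the first reaction, and on the hydroxyl groups, the vinyl group, the alcohol carbon and the methyl group of the second.

All barriers here stand at ωB97M-V/def2-TZVP on geometries from B3LYP-D3(BJ)/def2-SVP in the gas phase; each barrier is counted from the separated molecules. A frequency calculation at B3LYP-D3(BJ)/def2-SVP gives the zero-point and thermal terms; the temperature is 298.15 K.

The first reaction's barrier in kcal/mol: electronic energy 81.7; with zero-point energy 82.3; enthalpy 81.5; free energy (harmonic, 1 atm) 95.2; free energy (low modes after Grimme, 1 M) 93.5.

From electronic energy to free energy, the second reaction's barrier in kcal/mol reads 80.8 (electronic energy), 77.8 (zero-point energy added), 77.3 (enthalpy), 90.1 (free energy, harmonic, 1 atm), 88.4 (free energy, low modes after Grimme, 1 M).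

At 298.15 K a move of the standard state from 1 atm to 1 M takes 1.9 kcal/mol (RT ln 24.46) off both free-energy barriers: two molecules become one saddle point in each reaction. What is left of the last step once the standard state is set aside, +0.2 in the first reaction and +0.2 kcal/mol in the second, is the low modes' treatment after Grimme.

In electronic energy the two barriers lie within 1.0 kcal/mol of each other; in free energy (low modes after Grimme, 1 M) the first reaction's is the higher by 5.1 kcal/mol. Step by step, the first reaction's barrier less the second's changes by +3.6 with zero-point energy, by -0.3 on the way to enthalpy, by +0.9 on the way to free energy and by 0.0 kcal/mol in the last step: together +4.2 kcal/mol, from +0.9 kcal/mol in electronic energy to +5.1 kcal/mol in free energy (low modes after Grimme, 1 M); a plus raises the first reaction's barrier against the second's. No other step moves the gap as far as zero-point energy does; in 57 of every 100 pairs of this kind (a hydrogen at the changing bonds in one reaction alone; both from two molecules to one) chosen as this one is, computed alike, in which one step leads at all, the same step leads. Adding zero-point energy moves the second reaction's barrier by -3.0 and the first reaction's by +0.6 kcal/mol: the second reaction's step is the lower.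

C7-H7 is a bond of the methyl group of the allylic alcohol in the second reaction, the group next to the carbon that carries the hydroxyl group.

As drawn, the first reaction starts with nine bonds to hydrogen, the second with ten. The first reaction has nine modes above 2,500 cm-1 in the two separate molecules and nine at the saddle point; the second has ten and nine; in both the first count equals the number of bonds to hydrogen atoms; C7-H7, the one bond to hydrogen that breaks in the second reaction, stands beside one such mode that is missing at its saddle point; the first reaction has no bond to hydrogen that breaks and keeps every such mode.

Of the two zero-point steps the modes above 2,500 cm-1 give -0.1 in the first reaction and -5.2 kcal/mol in the second, the lower in the second reaction; all other modes together give +0.7 in the first and +2.2 kcal/mol in the second.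

As in 67 of 100 pairs of this kind, the reaction with a hydrogen among the atoms whose bonds form or break has the lower zero-point step; this share is counted over all pairs of the kind, and asks only which zero-point step is the lower.

Stretches of bonds to hydrogen make up the modes above 2,500 cm-1; the second reaction's saddle point has one such stretch fewer than the two separate molecules, that of the bond to hydrogen that breaks, and that stretch's zero-point energy comes off the barrier; of the gap of 5.1 kcal/mol that the modes above 2,500 cm-1 put between the two zero-point steps, all other modes together close 1.5 kcal/mol again.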